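Read the partners as drawn first. The diene `Br/[CH:4]=[CH:7]/[CH:8]=[CH2:3]` has a bromine on C4 and a plain methylene end at C3, with C7 and C8 as its inner carbons. The dienophile `CC[C:2](C=O)=[CH2:6]` carries a formyl group and an ethyl group on C2, and C6 is its plain methylene end.

Four paths start from these two molecules. In the meta pair C3-C2 and C4-C6 form, as in `Br/[CH:4]=[CH:7]/[CH:8]=[CH2:3].CC[C:2](C=O)=[CH2:6]>>CC[C@@:2]1(C=O)[CH2:3][CH:8]=[CH:7][C@H:4](Br)[CH2:6]1`. In the ortho pair C3-C6 and C4-C2 form, as in `Br/[CH:4]=[CH:7]/[CH:8]=[CH2:3].CC[C:2](C=O)=[CH2:6]>>CC[C@@:2]1(C=O)[C@H:4](Br)[CH:7]=[CH:8][CH2:3][CH2:6]1`. Each pair holds an endo and an exo path, named for the formyl group, and the reacting atoms form a ring of six atoms on all four. On every path C8-C7 rises to a double bond; C3-C8 drops to a single bond, C7-C4 drops to a single bond, and C2-C6 drops to a single bond. In an ortho product such as `CC[C@:2]1(C=O)[CH2:6][CH2:3][CH:8]=[CH:7][C@H:4]1Br` C4 is bonded to C2, and in a meta product such as `CC[C@@:2]1(C=O)[CH2:3][CH:8]=[CH:7][C@H:4](Br)[CH2:6]1` C6 stands between them.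

The forecaster reasoned that the formyl group on C2 would drain electron density from C6. The forecaster thought that the bromine would enrich C3 through its lone pairs. The forecaster judged that C3 meeting C6 would be the best match, and that both meta paths would lie above both ortho paths. The forecaster reasoned that each endo path would lie below its exo partner because each exo path would force the ethyl group under the diene.

The setting, unless another is named: electronic energy, ωB97M-V/def2-TZVP//B3LYP-D3(BJ)/def2-SVP, the gas phase, with a barrier measured from the separated molecules. On the four barriers, the blind forecast that the barriers would rise in the order the endo ortho path, the exo ortho path, the endo meta path and the exo meta path holds as far as the calculation tells them apart: in rising order of the barrier in electronic energy above the separated molecules at ωB97M-V/def2-TZVP//B3LYP-D3(BJ)/def2-SVP in the gas phase: the endo ortho path, 18.0 kcal/mol, and the exo ortho path, 18.7 kcal/mol, about the same; the endo meta path, 19.8 kcal/mol, and the exo meta path, 20.2 kcal/mol, about the same.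

Take the ortho pair now: the barrier in electronic energy above the separated molecules at ωB97M-V/def2-TZVP//B3LYP-D3(BJ)/def2-SVP in the gas phase of the endo ortho path and that of the exo ortho path lie 0.7 kcal/mol apart, which counts as about the same. The endo ortho path and the exo ortho path lie too close to name a winner. Going from ortho to meta within the endo paths, the barrier in electronic energy above the separated molecules at ωB97M-V/def2-TZVP//B3LYP-D3(BJ)/def2-SVP in the gas phase of the endo meta path lies 1.8 kcal/mol above that of the endo ortho path. The series spans a range of 2.2 kcal/mol between the lowest and the highest value of the barrier in electronic energy above the separated molecules at ωB97M-V/def2-TZVP//B3LYP-D3(BJ)/def2-SVP in the gas phase in the series. The calculation also has a 10.3 kcal/mol barrier in electronic energy above the separated molecules at B3LYP-D3(BJ)/def2-SVP in the gas phase on the endo ortho path. Beside it stands a 13.2 kcal/mol barrier in electronic energy above the separated molecules at B3LYP-D3(BJ)/def2-SVP in the gas phase on the endo meta path. Turning to the products of the four paths, in rising order of the reaction energy in electronic energy between the separate, relaxed molecules of the two sides at ωB97M-V/def2-TZVP//B3LYP-D3(BJ)/def2-SVP in the gas phase: the exo ortho path, -45.0 kcal/mol, and the exo meta path, -44.9 kcal/mol, and the endo meta path, -44.8 kcal/mol, and the endo ortho path, -44.4 kcal/mol, about the same.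

Next, the transition states themselves. The charges are IAO charges and the bond orders are of Wiberg's kind, in the IAO basis, at B3LYP-D3(BJ)/def2-SVP. The transition state is early in all four paths. On the meta side, on average the two forming bonds stand at 34% of their change in bond order at the transition state of the endo meta path, and at the transition state of the endo meta path, C4-C6 is further along than C3-C2. On average the two forming bonds stand at 34% of their change in bond order at the transition state of the exo meta path, and C4-C6 is further along than C3-C2 at the transition state of the exo meta path. On the ortho side, on average the two forming bonds stand at 32% of their change in bond order at the transition state of the endo ortho path, and C3-C6 is further along than C4-C2 at the transition state of the endo ortho path. On average the two forming bonds stand at 34% of their change in bond order at the transition state of the exo ortho path, and at the transition state of the exo ortho path, C3-C6 is further along than C4-C2. Setting all four side by side, in rising order of the synchronicity at the transition state: the endo ortho path, 0.52; the exo ortho path, 0.58; the endo meta path, 0.71, and the exo meta path, 0.74, about the same.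

Now the charges on the reacting carbons. The endo meta path has C3 with a charge of -0.26 e at the transition state of the endo meta path, C6 with a charge of -0.24 e and C2 with a charge of -0.04 e. The endo ortho path has C3 with a charge of -0.24 e at the transition state of the endo ortho path, C6 with a charge of -0.23 e and C2 with a charge of -0.04 e. Then C4, the carbon that bears the bromine: in rising order of the charge on C4 at the transition state: the endo ortho path, -0.20 e, and the exo ortho path, -0.20 e, about the same; the endo meta path, -0.16 e, and the exo meta path, -0.16 e, about the same.

Does the charge on C4 go along with the barrier across the four paths?

Among the four paths, in every pair that differs in both, the lower barrier in electronic energy above the separated molecules at ωB97M-V/def2-TZVP//B3LYP-D3(BJ)/def2-SVP in the gas phase goes with the more negative charge on C4 at the transition state.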